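Start at the reactant end, with every bond still as drawn on the left: `C=C[N:3]=[N+:6]=[N-:5].FC(F)(F)OC[C:7]#[CH:1]>>C=C[n:3]1[n:6][n:5][c:7](COC(F)(F)F)[cH:1]1`. Reading the left side, the azide is a chain of three nitrogens. N3 carries the vinyl group, N6 sits in the middle with the formal plus charge, and N5 is the terminal nitrogen with the formal minus charge. In the alkyne, C1 is the terminal carbon and still holds its hydrogen, while C7 carries the methylene group that leads on through oxygen to the trifluoromethyl group.

Reading the right side, two bonds form: N3-C1 and N5-C7. The two ends of the azide chain each pick up one alkyne carbon, so a ring closes through N3, N6, N5, C7 and C1. The drawn product is a five-membered ring with three nitrogens and two carbons. The vinyl group and the side chain stay on as substituents of that ring. C1-C7 is a triple bond on the left and a ring bond on the right, and N6-N5 also stands in the ring on the right. The step drawn here, read from left to right, is a 1,3-dipolar cycloaddition of an azide to an alkyne.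

Two conventions for everything below. The setting, unless another is named: electronic energy, B3LYP-D3(BJ)/def2-SVP, the gas phase, with a barrier measured from the complex of the two partners. For the bonds, by bond order is meant the Wiberg bond order in the IAO basis, by charge the IAO charge.

The atoms to watch along the path are N3 and C1, and N5 and C7. 25% of the way along the stretch of the path in which the bonds change, the electronic energy at B3LYP-D3(BJ)/def2-SVP in the gas phase lies 17.0 kcal/mol above the complex of the two partners; N3-C1 measures 2.25 Å (bond order 0.21), N5-C7 measures 2.29 Å (0.20).

Where does the transition state lie? 32% of the stretch of the path in which the bonds change lies before the transition state. And how far have the forming bonds got there, in bond order? The two forming bonds have made 22% of their change in bond order at the transition state, on average: by that measure (under 40% early, over 60% late) it is early; where it lies on the way, in per cent of the stretch, is another measure. How high is the climb to that saddle point? The climb comes out as a barrier of 17.6 kcal/mol above the complex of the two partners, in electronic energy at B3LYP-D3(BJ)/def2-SVP in the gas phase. Beside it stands a barrier of 22.2 kcal/mol above the complex of the two partners, in electronic energy at ωB97M-V/def2-TZVP//B3LYP-D3(BJ)/def2-SVP in the gas phase. The path has a single stage.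

Back to the same four atoms: N3, C1, N5 and C7. 98% of the way along the stretch of the path in which the bonds change, the electronic energy at B3LYP-D3(BJ)/def2-SVP in the gas phase lies 47.3 kcal/mol below the complex of the two partners; N3-C1 measures 1.46 Å (bond order 1.16), N5-C7 measures 1.40 Å (1.25). In the calculation, from the point at 98% of that stretch the energy has 21.4 kcal/mol yet to fall to the minimum at the product end of the path. The calculation gives a reaction energy of -68.7 kcal/mol between the minima at the two ends of the path, in electronic energy at B3LYP-D3(BJ)/def2-SVP in the gas phase.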